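In `C[SiH:6](C)[CH2:9]/[CH:5]=[CH:1]/c1ccccc1>>C[SiH:6](C)[C@@H:1](c1ccccc1)[CH:5]=[CH2:9]`, the bond Si6-C1 has to form and the bond Si6-C9 has to break. The step drawn here, read from left to right, is a 1,3-silyl shift of an allylsilane. Silicon carries two methyl groups and one hydrogen on both sides of the arrow, and C1 carries the phenyl ring. C9-C5 rises to a double bond, and C5-C1 drops to a single bond. In the product, silicon stands on C1, and C9 is the terminal carbon of a vinyl group.

How high is the saddle point that separates reactant from product? How far does the answer depend on the kind of energy quoted? What happens to it when other levels of theory are applied to the same geometries, and what happens when a continuum medium is introduced?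

A height needs a convention, and here unless something else is named, an energy here is an electronic energy at ωB97M-V/def2-TZVP on geometries from B3LYP-D3(BJ)/def2-SVP in the gas phase, and a barrier is counted from the reactant at its lowest located minimum. On that footing, the step faces a 47.9 kcal/mol barrier in electronic energy above the reactant at its lowest located minimum at ωB97M-V/def2-TZVP//B3LYP-D3(BJ)/def2-SVP in the gas phase.

The kinds of energy can now be taken in turn. Zero-point energy is the vibrational energy that a molecule retains even in its lowest vibrational state. The next entry is a 46.6 kcal/mol barrier in electronic energy with zero-point energy above the reactant at its lowest located minimum at ωB97M-V/def2-TZVP//B3LYP-D3(BJ)/def2-SVP in the gas phase. Enthalpy is the next kind, and the calculation places a 46.3 kcal/mol barrier in enthalpy above the reactant at its lowest located minimum at ωB97M-V/def2-TZVP//B3LYP-D3(BJ)/def2-SVP in the gas phase on the step. The step then carries a 47.6 kcal/mol barrier in free energy (harmonic, 1 atm) above the reactant at its lowest located minimum at ωB97M-V/def2-TZVP//B3LYP-D3(BJ)/def2-SVP in the gas phase. With the low modes treated differently, the entry is a 47.2 kcal/mol barrier in free energy (low modes after Grimme, 1 atm) above the reactant at its lowest located minimum at ωB97M-V/def2-TZVP//B3LYP-D3(BJ)/def2-SVP in the gas phase. The standard state is the remaining choice, and the two entries are a 47.6 kcal/mol barrier in free energy (harmonic, 1 M) above the reactant at its lowest located minimum at ωB97M-V/def2-TZVP//B3LYP-D3(BJ)/def2-SVP in the gas phase and a 47.2 kcal/mol barrier in free energy (low modes after Grimme, 1 M) above the reactant at its lowest located minimum at ωB97M-V/def2-TZVP//B3LYP-D3(BJ)/def2-SVP in the gas phase.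

The geometries can stay fixed while the electronic energy is evaluated anew. The barrier in electronic energy above the reactant at its lowest located minimum in the gas phase, always with the saddle point and the minima on both sides as optimised at B3LYP-D3(BJ)/def2-SVP, comes to 48.3 kcal/mol at B3LYP-D3(BJ)/def2-SVP, 48.7 kcal/mol at B3LYP-D3(BJ)/6-31G(d), 48.3 kcal/mol at M06-2X/6-31G(d), 50.9 kcal/mol at ωB97X-D/def2-SVP and 47.9 kcal/mol at ωB97M-V/def2-TZVP.

The continuum media come at the end of this survey. For the polar nitrile, going from the gas phase to a conductor-like polarizable continuum model of acetonitrile at B3LYP-D3(BJ)/def2-SVP, in electronic energy, lowers the barrier, counted from the reactant at its lowest located minimum, by 1.4 kcal/mol. For the aromatic solvent, going from the gas phase to a conductor-like polarizable continuum model of toluene at B3LYP-D3(BJ)/def2-SVP, in electronic energy, moves the barrier, counted from the reactant at its lowest located minimum, by 0.7 kcal/mol, which counts as about the same.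

The path leads on to the product. The step has a reaction energy in electronic energy between the minima at the two ends of the path at B3LYP-D3(BJ)/def2-SVP in the gas phase that comes to 5.5 kcal/mol. The same path shows a reaction energy in electronic energy between the minima at the two ends of the path at ωB97M-V/def2-TZVP//B3LYP-D3(BJ)/def2-SVP in the gas phase that comes to 4.0 kcal/mol.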